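Let me start with what the two paths share. The starting structure is `c1cc([C:4]([CH2:1][O:8][CH:6]=[CH2:7])=[CH2:2])ccn1`. I read the chain atom by atom. C7 is a terminal methylene, doubly bonded to C6. C6 is bonded to O8. O8 is bonded to the methylene C1. C1 is bonded to C4. C4 bears the pyridine ring and is doubly bonded to the methylene C2. That gives six atoms in a row, with C7 and C2 as the open ends.

The product on both paths is `c1cc([C:4](=[CH2:1])[CH2:2][CH2:7][CH:6]=[O:8])ccn1`. I compare the two drawings bond by bond. C7-C2 forms. O8-C1 breaks. C6-O8 rises to a double bond, and an aldehyde appears. C1-C4 rises to a double bond. C7-C6 drops to a single bond. C4-C2 drops to a single bond. The pyridine ring stays on C4 and takes no part in the list of changing bonds. The whole step is `c1cc([C:4]([CH2:1][O:8][CH:6]=[CH2:7])=[CH2:2])ccn1>>c1cc([C:4](=[CH2:1])[CH2:2][CH2:7][CH:6]=[O:8])ccn1`.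

The bonds are the same on both paths. Where is the fork, then? It lies in the shape of the saddle point. The reacting atoms form a ring of six atoms, and that ring is a chair on one path and a boat on the other. I use these two names for the paths.

My questions are these. How high is each barrier? Where along the way does each transition state sit? Which of the two bonds, the forming one or the breaking one, has come further? How evenly do the six bonds change?

I begin with position and progress, and I fix my terms: by bond order is meant the Wiberg bond order in the IAO basis, at B3LYP-D3(BJ)/def2-SVP. On position, the transition state is central in both paths. I then set the shares of change side by side, and the two paths are about the same in the mean share of their change in bond order that the two forming and breaking bonds have made, the share of its change in bond order that C7-C2 has made and the share of its change in bond order that O8-C1 has made, all at the transition state. On the boat path I ask about the two bonds directly: at the boat transition state, O8-C1 is further along than C7-C2. For the evenness of the change across the ring, the synchronicity at the boat transition state, 0.74, is smaller than that at the chair transition state, 0.80.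

Now the energies. My convention comes in here: unless something else is named, an energy here is an electronic energy at ωB97M-V/def2-TZVP on geometries from B3LYP-D3(BJ)/def2-SVP in the gas phase, and a barrier is counted from the reactant at its lowest located minimum. I look at the end of the journey, and the reaction energy in electronic energy between the separate, relaxed molecules of the two sides at ωB97M-V/def2-TZVP//B3LYP-D3(BJ)/def2-SVP in the gas phase on the boat path, -18.6 kcal/mol, and that on the chair path, -18.5 kcal/mol, are about the same.

The barriers are next, both counted from the common reactant. The calculation finds that from the boat path to the chair path the barrier in electronic energy above the reactant at its lowest located minimum at ωB97M-V/def2-TZVP//B3LYP-D3(BJ)/def2-SVP in the gas phase goes down by 4.1 kcal/mol, from 34.6 kcal/mol to 30.5 kcal/mol. Does the geometry's own level show the two barriers in the same order? There, the barrier in electronic energy above the reactant at its lowest located minimum at B3LYP-D3(BJ)/def2-SVP in the gas phase on the boat path, 29.3 kcal/mol, is higher than that on the chair path, 26.0 kcal/mol.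

That leaves the verdict on the fork: the chair path is favoured over the boat path, of the paths computed.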